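`c1csc([C:3]#[N+:5][O-:6])c1.CS[C:9]#[CH:8]`

Notes to self, for later use. Start with the ring of five atoms in which the bonds change: C3, N5, O6, C8 and C9. The step as drawn is `c1csc([C:3]#[N+:5][O-:6])c1.CS[C:9]#[CH:8]>>CS[c:9]1[c:3](-c2cccs2)[n:5][o:6][cH:8]1`.

As drawn, from left to right, this step is a 1,3-dipolar cycloaddition of a nitrile oxide to an alkyne.

Left side, nitrile oxide: C3 carries the thiophene ring and is triple-bonded to N5. N5 has the formal positive charge and is bonded to O6, which has the formal negative charge. So the chain C3, N5, O6 has C3 and O6 as its two ends. Left side, alkyne: C9 carries the methylthio group and is triple-bonded to C8, and C8 carries the one hydrogen.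

Right side: one new ring, running C3, N5, O6, C8, C9 and back to C3. The formal charges are gone. The thiophene ring is still on C3, the sulfur group is still on C9, and the hydrogen is still on C8. N5 and O6 are still bonded to each other, and so are C3 and N5, and C9 and C8, now as bonds of the new ring.

Two bonds form: C3-C9 closes one side of the ring and O6-C8 closes the other. Nothing is drawn as breaking. The two ends of the chain meet the two ends of the alkyne, so the ring closes across both partners.

Conventions for these notes: energies are given in electronic energy at B3LYP-D3(BJ)/def2-SVP in the gas phase and a barrier is counted from the complex of the two partners, unless something else is named. Also, bond orders are Wiberg bond orders in the IAO basis. The path runs in one stage.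

Look at C3 and C9, and at O6 and C8: the point at 3% of the stretch of the path in which the bonds change has an electronic energy at B3LYP-D3(BJ)/def2-SVP in the gas phase of 10.9 kcal/mol above the complex of the two partners, with 2.58 Å for C3-C9 (bond order 0.06), 2.45 Å for O6-C8 (0.08).

Where does the transition state lie? The transition state lies at 27% of the stretch of the path in which the bonds change.

How high is the barrier? The calculation gives a barrier of 15.3 kcal/mol above the complex of the two partners, in electronic energy at B3LYP-D3(BJ)/def2-SVP in the gas phase. Beside it stands a barrier of 17.6 kcal/mol above the complex of the two partners, in electronic energy at ωB97M-V/def2-TZVP//B3LYP-D3(BJ)/def2-SVP in the gas phase.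

How far have the two forming bonds come at the transition state? The two forming bonds have made 20% of their change in bond order at the transition state, on average: by that measure (under 40% early, over 60% late) it is early; where it lies on the way, in per cent of the stretch, is another measure.

Now C3-C9 and O6-C8 again: the point at 49% of the stretch of the path in which the bonds change has an electronic energy at B3LYP-D3(BJ)/def2-SVP in the gas phase of 7.7 kcal/mol above the complex of the two partners, with 2.02 Å for C3-C9 (bond order 0.55), 2.02 Å for O6-C8 (0.49).

From the point at 49% of that stretch the energy has 80.3 kcal/mol yet to fall to the minimum at the product end of the path. The step has a reaction energy that comes to -72.6 kcal/mol between the minima at the two ends of the path, in electronic energy at B3LYP-D3(BJ)/def2-SVP in the gas phase.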